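Start with the groups on and next to the reacting atoms, as drawn: `CO/[C:4](=[N:6]\C)[N-:9][N+:7]#[C:2]c1ccncc1>>CO[c:4]1[n:6](C)[c:2](-c2ccncc2)[n:7][n:9]1`. As drawn, from left to right, this step is a ring closure of an N-imidoyl nitrile imine to a 4H-1,2,4-triazole. On the left-hand side, C2 carries a pyridine ring, attached through the ring carbon opposite the pyridine nitrogen, and C2 is triple-bonded to N7. N7 bears a formal positive charge and is joined to N9, which bears a formal negative charge. The two charges cancel, leaving a neutral molecule. N9 is joined to C4, which carries a methoxy group through its oxygen and is double-bonded to N6. N6 carries a methyl group and has no bond to C2 in this open-chain molecule. The right-hand side is a neutral molecule with a new ring of five atoms, three of them nitrogen, and it has no formal charges. The new bond is C2-N6, which joins the two ends of the chain and closes that ring. No bond breaks as drawn. With the product written in localised bonds, C2-N7 is a double bond, N9-C4 rises to a double bond, and C4-N6 drops to a single bond. N6 in the product is bonded to three carbons: C2, C4 and the methyl carbon. By reaction energy is meant the difference between the reactant and the product, each at its lowest located minimum; the comparison is of electronic energies in the gas phase; the two levels differ in how the energy is computed, not in the structures: the geometries are those of B3LYP-D3(BJ)/def2-SVP. The reaction energy of this step is -55.7 kcal/mol at M06-2X/def2-TZVP, -59.5 kcal/mol at ωB97M-V/def2-TZVP; the shift is -3.8 kcal/mol. In this class, with 65 steps counted, the median shift is -3.8 kcal/mol, with eight of ten between -4.2 kcal/mol and -3.1 kcal/mol; this step is among those counted and lies inside that span. As to a further step of the class, the estimate of the reaction energy at ωB97M-V/def2-TZVP is the value at M06-2X/def2-TZVP less 3.8 kcal/mol, usually to within 0.7 kcal/mol, as far as that span reaches from the median; such a margin covers the move from one level to the other and says nothing of the error left at the second. On this step -55.7 kcal/mol less 3.8 kcal/mol gives -59.5 kcal/mol, which is the value computed at ωB97M-V/def2-TZVP to the tenth; without the median shift the two values lie 3.8 kcal/mol apart.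

How often such an estimate holds was counted on some computed cases of the class; for further cases it may hold less often.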